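Let us begin with what the forecaster had in front of it. The forecaster had the drawn structures, the bonds that change, the level, the medium and the question, and it saw no number from the calculation.

We put the step on the board as `c1(c(cccc1)OC)N1CCN(CC1)C[C@H](O)CO[c:6]1c2SCCCc2c[cH:9][cH:4]1.[CH3:5]>>[CH:9]1C=C2C(SCCC2)=[C:6](OC[C@H](CN2CCN(CC2)c2c(OC)cccc2)O)[C@@H:4]1[CH3:5]`. The labels mark the atoms that matter. C5 is the methyl carbon. C4 is a ring carbon bearing hydrogen, bonded to C6 and C9, and C6 carries the ether oxygen that ties the ring to the side chain. One bond forms as drawn, C4-C5. In the product C4 carries the methyl group and keeps its hydrogen, and the drawing places the unpaired electron on C9. The rest of the molecule, with its piperazine ring, hydroxyl group and methoxyphenyl group, is drawn the same on both sides.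

The drawing shows an attack of a small carbon radical on a ring carbon of a six-membered aromatic ring.

The forecaster judged the methyl radical to be nearly neutral in polarity and only mildly nucleophilic, and it reasoned that substituents would change the rate modestly. The forecaster expected the oxygen lone pair on C6 and the alkyl group para to C4 to help slightly. It concluded that attack at C4 should be slightly easier than attack on plain benzene. Joining two species into one should cost translational and rotational entropy. That cost and the zero-point changes should come on top of the electronic barrier. The forecaster weighed the disruption of the aromatic ring against the strong carbon-carbon sigma bond gained, and it concluded that the transition state should be early. It expected the forming C4-C5 bond to remain long there.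

We turn to what the calculation holds. Numbers mean gas-phase free energy (Grimme's treatment of low modes, at 298 K and 1 atm), measured from the separated molecules. Energies and coordinates rest on a neural network potential, OrbMol v2.

For the overall step we note a -6.0 kcal/mol reaction energy between the isolated, relaxed molecules of both sides. Now we ask how high the step stands, and the computation shows a barrier that comes to 18.6 kcal/mol. The blind guess of 18.0 kcal/mol for the barrier lies 0.6 kcal/mol under the calculated value. The path began from a single initial conformer.

Next, the geometry. In the product as drawn, C4-C9 and C6-C4 are single bonds. Around C4 the board carries C4-C9 at 1.39 Å at the path's reactant end and C6-C4 measuring 1.38 Å at the path's start. Beside these stand C4-C9 measuring 1.41 Å at the saddle and C6-C4 measuring 1.41 Å in the transition state. The third column has C4-C9 measuring 1.50 Å at the product end of the path and C6-C4 measuring 1.50 Å in the path's last minimum.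

For the new bond we write down C4-C5 measuring 1.54 Å at the path's product end. Next to it we write C4-C5 measuring 2.17 Å at the saddle. The forecast of 2.28 Å for C4-C5 is 0.11 Å longer than the calculated value. The potential imitates ωB97M-V with def2-TZVPD. One shift fitted to DFT on like steps raised the energy of the separated reactants by four tenths of a kcal/mol.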